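`[Ni:4]([C@@H:1]([CH2:6]c1c([nH]c(C(=O)Nc2sc3c(n2)ccc(OC)c3)c1Cl)C)C(OC)=O)(<-[C:5]1N(C(=C(C)N1C)C)C)[Br:3]`

The organic partner is an alkyl chain, C1-C6, bound to Ni4 through C1; C1 carries a methyl ester, and C6 carries a pyrrole ring bearing chlorine, a methyl group and an amide that leads to a methoxy benzothiazole. The step reads: `[Ni:4]([C@@H:1]([CH2:6]c1c([nH]c(C(=O)Nc2sc3c(n2)ccc(OC)c3)c1Cl)C)C(OC)=O)(<-[C:5]1N(C(=C(C)N1C)C)C)[Br:3]>>[NiH:4]<-1(<-[CH:6](c2c(Cl)c(C(=O)Nc3sc4cc(OC)ccc4n3)[nH]c2C)=[CH:1]1C(=O)OC)(<-[C:5]1N(C)C(=C(C)N1C)C)[Br:3]`. What happens here is the loss of a beta hydrogen from a nickel alkyl to the metal. The ligands on Ni4 at the start include a tetramethyl imidazolylidene carbene and bromide. The source of both geometries and energies is a neural network potential, OrbMol v2. In the drawing Ni4-H6 forms while C6-H6 breaks; C6 joins Ni4 as part of the bound alkene. The pyrrole, the amide and the benzothiazole stay unchanged throughout. At the start H6 and C6 are held by Ni4 in an agostic contact, which the drawing omits.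

The forecaster saw the drawing, the kind of step, the method and a note on the starting form, but no number. The forecaster read the start as a nickel alkyl whose open site was already partly filled by the stretched C6-H6 bond, and took that contact to have paid much of the cost of bringing the hydrogen to the metal, so the step was judged short and its barrier small. The forecaster held that the ester on C1 made the alkyl a weaker, enolate-like donor, with the Ni4-C1 bond cheaper to reshape. It also reasoned that the electron-rich pyrrole on C6 supported the positive character developing at C6 as the hydrogen left. The carbene was credited with giving the metal enough electron density to form the hydride and to donate back into the alkene, which bore both the ester and the pyrrole and was thought to hold well. For the end, the forecaster weighed the lost contact and carbon-hydrogen bond against the gained nickel-hydrogen bond, alkene hold and conjugation, and judged the step mildly uphill, nickel-hydrogen bonds being fairly weak and a hydride beside a strong donor being strained. At the saddle point the hydrogen was pictured as already almost bound to the metal, with Ni4-H6 only a little beyond a finished hydride bond.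

The distances at the metal come first. At the start Ni4-H6 is 1.62 Å, at the transition state 1.45 Å, at the end 1.43 Å. The guess for Ni4-H6 at the transition state, 1.47 Å, came out 0.02 Å too long. C6-H6 is 1.22 Å at the start; the angle C6-H6-Ni4 is 95° at the start. Ni4-C6 is 2.11 Å at the start. Ni4-C1 runs from 1.92 Å at the start to 2.01 Å in the transition state. At the transition state C1-C6 measures 1.40 Å; it is 1.48 Å at the start and 1.37 Å at the end. Ni4-C5 is 1.89 Å in the transition state, against 1.92 Å at the start and 1.87 Å at the end. Ni4-Br3 passes from 2.30 Å through 2.36 Å at the saddle point to 2.40 Å. No length is given for C6-H6 in the transition structure, where the method is less sure. At the end the two groups on the bound alkene stand on opposite sides of the double bond. At the start C1 stands across Ni4 from C5, at the end the former H6 from Br3, and no rearranged form was computed.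

OrbMol v2 aims to copy ωB97M-V/def2-TZVPD; a small network taught at that level on similar steps corrected its electronic energies. The complex was taken as a singlet throughout. Numbers mean gas-phase electronic energy, measured from the starting form. The step takes a climb of 4.4 kcal/mol to the saddle point. The barrier belongs to a single starting conformer. The guess for the barrier, 7.0 kcal/mol, came out 2.6 kcal/mol too high. The step ends 3.1 kcal/mol above its start. For end minus start the guess was 4.0 kcal/mol, 0.9 kcal/mol too high. One barrier of the step, forward or back, is near the method's error. The electronic energies hold no zero-point energy, while a hydrogen moves in this step; counting zero-point energy, less than one kcal/mol is left of the reverse barrier. Only this one step of the cycle was calculated.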